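In the reactant `C[S@@:4]([C@@H:8](C#N)[CH3:2])=[O:1]`, C8 bears a cyano group, one hydrogen, the methyl carbon C2 and the sulfur S4, and S4 in turn bears a methyl group and the oxygen O1. The reaction as drawn is `C[S@@:4]([C@@H:8](C#N)[CH3:2])=[O:1]>>N#C[CH:8]=[CH2:2].C[S:4][OH:1]`. As drawn, from left to right, this step is a sulfoxide syn elimination. H2, one of the hydrogens on C2, passes to O1: H2-C2 breaks and H2-O1 forms. C8-S4 breaks as well. C2-C8 rises to a double bond, and S4-O1 drops to a single bond. The products are `[CH2:2]=[CH:8]C#N`, an alkene with the cyano group on C8 and a methylene end at C2, and `C[S:4][OH:1]`, in which S4 bears the methyl group and O1 bears the former H2. At the saddle point, the reacting atoms S4, O1, H2, C2 and C8 form a ring of five atoms. A solvent model enters by single points alone, on the geometries optimised in the gas phase; the barriers told here are electronic energies, all at B3LYP-D3(BJ)/def2-SVP; each barrier stands above the reactant at its lowest located minimum. The barrier of this step is 21.7 kcal/mol in a conductor-like polarizable continuum model of acetonitrile, 20.9 kcal/mol in the SMD (solvation model based on density) continuum model of acetonitrile, and the shift is -0.8 kcal/mol. Taking the 96 counted steps of the class together, the median of the shifts is -0.8 kcal/mol, and -1.0 kcal/mol to -0.4 kcal/mol is the span of eight in ten; this step, itself counted, lies within that span. Should a further step of the class come up, take 0.8 kcal/mol off its barrier in the conductor-like model of acetonitrile to estimate the one in the SMD model of acetonitrile; that estimate has a margin of 0.4 kcal/mol, the farthest that the span runs from its median; the margin takes up the spread of the shift: how near a continuum model comes to a real solvent is another matter. For the step at hand, 21.7 kcal/mol less 0.8 kcal/mol gives 20.9 kcal/mol, the very value computed in the SMD model of acetonitrile, to the tenth; had nothing been taken off, 0.8 kcal/mol would lie between the two. On the same geometries the more reliable ωB97M-V/def2-TZVP puts this step's gas-phase barrier 14.0 kcal/mol higher than B3LYP-D3(BJ)/def2-SVP does.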